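The forecaster could see the structures, the bonds that change, the level and the medium. It could see no number of the calculation. Drawn out, the step is `CC[N+:1](=[CH2:8])[O-:6].COC(=O)CC[C:4]#[CH:3]>>CC[N:1]1[CH2:8][CH:3]=[C:4](CCC(=O)OC)[O:6]1`.

The step drawn here, read from left to right, is a 1,3-dipolar cycloaddition of a nitrone to an alkyne. Partner A is `[CH2:8]=[N+:1]([O-:6])CC`, which bears N1, O6 and C8, and partner B is `[CH:3]#[C:4]CCC(=O)OC`, which bears C3 and C4.

In partner A, N1 bears the ethyl group and is joined to O6 and to the methylene carbon C8. In partner B, the terminal carbon C3 is triply bonded to C4, and C4 carries a chain that ends in the ester group. The new bonds C8-C3 and O6-C4 close the product ring of five atoms: N1, C8, C3, C4 and O6. C8-N1 drops to a single bond, and C3-C4 drops to a double bond.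

How high should the barrier be? The forecaster reasoned that the ester group was too remote to conjugate with the triple bond. It expected partner B to behave like a plain terminal alkyne. The forecaster concluded that orbital overlap between the partners would be weak. It inferred its barrier from that.

How long should the forming bonds be at the transition state? The forecaster thought that the carbon end of the nitrone would be the more reactive one. It expected the alkyl group on C4 to hinder the approach of O6. C8-C3 should therefore be the shorter of the two and O6-C4 the longer.

Where on the path should the transition state lie? The forecaster expected both bonds to be still long at that point. It also expected the partners to retain most of their original geometry. The forecaster reasoned that forming two new bonds and a ring should release energy. It concluded that the transition state would be early.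

Now the lengths. The optimised structure has C8-C3 at 2.13 Å at the transition state. The forecast of 2.20 Å for C8-C3 is 0.07 Å longer than the calculated value and counts as a hit. On the oxygen side, the same structure has O6-C4 at 2.23 Å. The forecast of 2.35 Å for O6-C4 is 0.12 Å longer than the calculated value and counts as a hit. The closed ring has C8-C3 at 1.51 Å at the product end of the path and O6-C4 at 1.37 Å.

How far have the bonds come? The charges are IAO charges and the bond orders are of Wiberg's kind, in the IAO basis, at B3LYP-D3(BJ)/def2-SVP. The new bonds stand at the saddle point as C8-C3 with a bond order of 0.37 at the transition state and O6-C4 with a bond order of 0.27. In the old framework, the same point has C8-N1 with a bond order of 1.39, C3-C4 with a bond order of 2.50 and N1-O6 with a bond order of 1.22. C8-C3 has covered 37% of the way to its product bond order, and O6-C4 has covered 26% of the way to its product bond order. On average the two forming bonds stand at 31% of their change in bond order, with a synchronicity of 0.82 at the transition state. The blind forecast that the transition state would be early holds: this is an early transition state.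

What of the charge on the reacting ends of partner A? The carbon end appears as C8 with a charge of -0.26 e at the reactant end of the path and C8 with a charge of -0.18 e at the transition state. The oxygen end appears as O6 with a charge of -0.53 e at the reactant end of the path and O6 with a charge of -0.47 e at the transition state.

The frontier orbitals come next. The gap from the HOMO of partner B to the LUMO of partner A at B3LYP-D3(BJ)/def2-SVP, 6.5 eV, is larger than the gap from the HOMO of partner A to the LUMO of partner B at B3LYP-D3(BJ)/def2-SVP, 6.2 eV.

What does it cost to reach this structure? For the energies, the setting, unless another is named: electronic energy, ωB97M-V/def2-TZVP//B3LYP-D3(BJ)/def2-SVP, the gas phase, with a barrier measured from the complex of the two partners. The electronic distortion energy of partner A at B3LYP-D3(BJ)/def2-SVP in the gas phase, 12.6 kcal/mol, and that of partner B, 12.6 kcal/mol, are about the same. Against that stands an electronic interaction energy of -22.3 kcal/mol between the two distorted partners at the transition state at B3LYP-D3(BJ)/def2-SVP in the gas phase. For the complete step, the calculation gives a -45.8 kcal/mol reaction energy between the minima at the two ends of the path, in electronic energy at ωB97M-V/def2-TZVP//B3LYP-D3(BJ)/def2-SVP in the gas phase.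

That leaves the height of the barrier. Level after level on the same structures (the saddle point and the minima on both sides, from B3LYP-D3(BJ)/def2-SVP), the barrier in electronic energy above the complex of the two partners in the gas phase reads 13.5 kcal/mol at B3LYP-D3(BJ)/def2-SVP, 12.7 kcal/mol at B3LYP-D3(BJ)/6-31G(d), 14.4 kcal/mol at M06-2X/6-31G(d), 17.9 kcal/mol at ωB97X-D/6-311+G(d,p) and 16.9 kcal/mol at ωB97M-V/def2-TZVP. The blind forecast of 17.0 kcal/mol for the barrier in electronic energy above the complex of the two partners at ωB97M-V/def2-TZVP//B3LYP-D3(BJ)/def2-SVP in the gas phase lies 0.1 kcal/mol over the calculated value and counts as a hit.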